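Here is the drawing: `[N:4]1([C:6]([CH2:1][N:5](C)C)=[O:2])[CH2:7]c2sc(c(c2C[CH2:3]1)C#N)NC(=O)c1cccc2ccccc21`. Start at the naphthalene end: its ring carries a carbonyl group, and the nitrogen of that group links it to the thiophene ring, which bears a cyano group and shares an edge with a six-membered ring. That ring holds N4 between the methylenes C3 and C7, and C7 sits directly on the thiophene ring. Leaving the ring, N4 bonds to the carbonyl carbon C6, which holds O2 and C1, a methylene leading on to N5 with its two methyl groups. The moving part is C6-N4. The motion is a turn around the carbon-nitrogen bond in a tertiary amide. C3 and C7 trade places: C3 is on the side of O2 before the turn, C7 after the turn. The structures and energies come from OrbMol v2, a neural network potential.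

The forecaster started from the partial double bond between C6 and N4, where the lone pair of N4 fed into the carbonyl, and reasoned that a quarter-turn broke that overlap, leaving the lost resonance as the barrier, offset by some relief of crowding. N4 looked like an ordinary dialkyl amide nitrogen, a ring atom carrying two methylene groups, and in the gas phase nothing stabilised the polar form, which pointed to a moderate barrier. The pull of N5 seemed to make the carbonyl a little more demanding of the lone pair, while C1 added some crowding to the starting form, and the forecaster let these two effects cancel. C7 sat on the thiophene ring, which was taken to weaken the donation from N4 a little. The two end forms differed only in which methylene sat beside O2, and with C3 and C7 of like size the forecaster expected a tiny energy gap, with the end form perhaps marginally lower, as the polarised hydrogens on C7 favoured a weak contact with O2. At the top, N4 was expected to pyramidalise and the axis to stretch as it lost its double-bond character.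

Now the calculation. The potential stands in for ωB97M-V with def2-TZVPD. Axis first: C6-N4 goes from 1.37 Å through 1.45 Å in the transition structure to 1.36 Å. The guess for the axis at the saddle point, 1.44 Å, turned out 0.01 Å too short. The angle sum at N4 moves from 360° through about 330° at the saddle to 359°. Then the two ring methylenes, one torsion each. The torsion O2-C6-N4-C3 reads 60° at the saddle point, against about 0° before the turn and about -175° after the turn. The torsion O2-C6-N4-C7 reads -63° at the saddle, against about -175° before the turn and about -5° after the turn. At the saddle point both groups on N4 lean toward O2, one on each face of the carbonyl plane. Only one of the two paths over the top was calculated. C6-O2 runs from 1.22 Å before the turn to 1.20 Å in the transition structure and to 1.22 Å after the turn. C6-C1 is 1.53 Å before the turn, 1.51 Å in the transition structure and 1.52 Å after the turn. Follow the side chain out to N5. The dihedral angle N5-C1-C6-O2 is about 80° before the turn, -1° at the saddle point and about -115° after the turn. A turn about C1-C6 comes with the motion.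

Now for energies. Numbers mean gas-phase electronic energy, measured from the starting form. The turn costs a 10.7 kcal/mol barrier. One starting conformer underlies the barrier. On the barrier the forecaster gave 16.5 kcal/mol, which is 5.8 kcal/mol too high. The end lies 5.1 kcal/mol below the start, and the profile gives 15.8 kcal/mol for the reverse step. On end minus start the forecaster said -0.2 kcal/mol, which is 4.9 kcal/mol too high.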